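Which bonds have to be made and which broken in `C/[N+:8]([CH2-:4])=[CH:2]\C#N.CO[CH:9]=[CH2:1]>>CO[C@H:9]1[C@H:2](C#N)[N:8](C)[CH2:4][CH2:1]1`? Two bonds form, C2-C9 and C4-C1, and each joins one molecule to the other. No pair of atoms loses its bond altogether: C9-C1 drops to a single bond, and the carbon-nitrogen double bond of the left side appears as a single bond on the right.

The step drawn here, read from left to right, is a 1,3-dipolar cycloaddition of an azomethine ylide to an alkene.

What does the left side hold? The ylide is a chain of C2, N8 and C4, drawn with a formal positive charge on N8 and a formal negative charge on C4. The cyano group sits on C2, and C4 is a methylene end. The alkene is methyl vinyl ether, with the methoxy group on C9 and a methylene end at C1.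

What does the right side hold? It holds one molecule, drawn with no formal charge. Its five-membered ring contains one nitrogen atom.

Where do the groups stand on that ring? The new bond C2-C9 links the carbon atoms that bear the cyano and methoxy groups, so these groups sit on neighbouring ring atoms. The new bond C4-C1 links the two methylene ends. C2 and C9 are stereocentres of the product, each with its configuration drawn.

Each reaction energy is the difference between the separate, relaxed molecules of the two sides: what the product side has, less what the reactant side has; the level is B3LYP-D3(BJ)/def2-SVP in the gas phase, for geometries and harmonic frequencies too; in this class two molecules become one. A correction of +4.6 kcal/mol leads from this step's reaction energy of -53.0 kcal/mol in electronic energy to -48.4 kcal/mol with zero-point energy. Every vibration keeps some energy even at absolute zero, its zero-point energy; one molecule made from two has more vibrations than the two had together. Taking every class together, over 22,029 computed steps in which two molecules become one, none larger than 28 non-hydrogen atoms, the median correction is +4.5 kcal/mol, four in five from +3.4 kcal/mol to +5.6 kcal/mol; for a similar step of a class not counted here: add 4.5 kcal/mol to its electronic reaction energy; margin 1.1 kcal/mol. That margin comes from the classes counted, most of them cycloadditions, and holds less often outside them. +5.2 kcal/mol is the median correction of 449 counted steps of this one class; four in five of them lie from +4.6 kcal/mol to +6.3 kcal/mol; the step told here stands at the lower end of that range. With the class known, add 5.2 kcal/mol to a further step's electronic reaction energy to get the one with zero-point energy, with a margin of 1.1 kcal/mol, as far as that range reaches from the median; a margin here is on the correction alone, not on the reaction energy's own accuracy. Here the rule by the count of molecules yields -48.5 kcal/mol and the calculation -48.4 kcal/mol: a gap of 0.1 kcal/mol, inside that rule's margin of 1.1 kcal/mol. With the class's median instead, -53.0 kcal/mol plus 5.2 kcal/mol makes -47.8 kcal/mol, 0.6 kcal/mol away from the computed -48.4 kcal/mol, inside the class's margin of 1.1 kcal/mol; on this step the rule by the count of molecules is the closer of the two. This step's electronic reaction energy is better taken from ωB97M-V/def2-TZVP, which on the same geometries gives -61.1 kcal/mol.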